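In `C/[N:1]=[CH:3]\C.N[CH:7]=[O:9]>>C[N:1]1[C@H:7](N)[O:9][C@H:3]1C`, the bonds to be made are N1-C7 and C3-O9, and the double bonds to be reduced to single bonds are C3-N1 and C7-O9. In this step, as in every member of its class, a carbon-nitrogen bond forms, a carbon-oxygen bond forms, a carbon-nitrogen double bond becomes a single bond and a carbon-oxygen double bond becomes a single bond; the members are steps that start from two molecules, all from a public data set and recomputed here. The sorting looks at the changing bonds and at which of them share an atom, at nothing beyond in the molecules; the members hold up to 9 non-hydrogen atoms.

What are the two molecules? `C/[CH:3]=[N:1]\C` is an imine: N1 bears a methyl group and is doubly bonded to C3, and C3 bears a methyl group and one hydrogen. `N[CH:7]=[O:9]` is formamide: C7 bears an amino group and one hydrogen and is doubly bonded to O9.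

What do the reacting atoms form on the way? At the saddle point, N1, C7, O9 and C3 form a ring of four atoms.

What is new in the product `C[C@@H:3]1[O:9][C@@H:7](N)[N:1]1C`? It has a four-membered ring, in which nitrogen and oxygen stand opposite each other. N1 now bears three carbon neighbours: its methyl group, C3 and C7. O9 now links C3 and C7. C3 now bears N1, O9, a methyl group and one hydrogen, and C7 bears N1, O9, an amino group and one hydrogen. Both carbons are drawn as stereocentres.

Barriers from the separated molecules, in electronic energy, in the gas phase, on geometries optimised at B3LYP-D3(BJ)/def2-SVP.

This step's barrier is 50.3 kcal/mol at B3LYP/def2-SVP and 46.0 kcal/mol at B3LYP-D3(BJ)/def2-SVP: it moves by -4.3 kcal/mol. That move has a median of -4.7 kcal/mol in its class (88 steps computed alike) and runs from -5.9 kcal/mol to -3.9 kcal/mol in eight of ten: this step lies inside that span. For a next step computed alike expect the barrier at B3LYP-D3(BJ)/def2-SVP within 1.2 kcal/mol of its barrier at B3LYP/def2-SVP plus the class's median: in the class itself that held for eight of ten or more of the steps. Left as it stands, this step's 50.3 kcal/mol at B3LYP/def2-SVP lies 4.3 kcal/mol from its barrier at B3LYP-D3(BJ)/def2-SVP; once the median is added the distance is 0.4 kcal/mol (the sum: 45.6 kcal/mol): within the allowance. This step is one of the 88 steps counted.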